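Let us start with the bonds that have to be made and broken, and for that you need the step in front of you: `Fc1cccc([C:1]#[N+:7][N-:9][C:2](c2ccccc2)=[O:3])c1>>Fc1cccc(-[c:1]2[o:3][c:2](-c3ccccc3)[n:9][n:7]2)c1`. The step drawn here, read from left to right, is a ring closure of an N-acyl nitrile imine to a 1,3,4-oxadiazole. Which bond has to be made? C1-O3 is the one new bond, and you can read it straight off the labels: C1 and O3 stand apart on the left and are joined on the right. And which has to be broken? Read the drawing and you find no bond lost outright; three bonds change their order instead. C2-O3 is a double bond on the left, and it drops to a single bond. N9-C2 is a single bond on the left, and it rises to a double bond. C1-N7 is drawn as a triple bond on the left and as a double bond on the right.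

Now walk along the reactant, so that you know what each atom carries. C1 bears a phenyl ring with fluorine in the meta position, and its triple bond runs to N7, which carries a formal positive charge. N7 is bonded to N9, which carries a formal negative charge. N9 is bonded to C2, the carbonyl carbon, and C2 bears a plain phenyl ring and O3. How many atoms lie along that chain? Count C1, N7, N9, C2 and O3: five, so joining its two ends closes a five-membered ring. That new ring holds two carbons, two nitrogens and one oxygen, the formal charges are gone, and O3 now bridges C1 and C2, which keep their aryl groups.

Electronic energies in the gas phase, barriers from the reactant at its lowest located minimum; both levels on geometries from B3LYP-D3(BJ)/def2-SVP. Between B3LYP-D3(BJ)/def2-SVP and B3LYP-D3(BJ)/def2-TZVP this step's barrier moves by -0.1 kcal/mol: from 6.5 kcal/mol to 6.4 kcal/mol. That move has a median of -0.2 kcal/mol in its class (97 steps computed alike) and runs from -0.9 kcal/mol to -0.1 kcal/mol in eight of ten: this step lies at the upper edge of that span. The class's median move, -0.2 kcal/mol, is small: what counts on a next step of this class computed alike is the allowance: the barrier at B3LYP-D3(BJ)/def2-SVP with the median added came within 0.7 kcal/mol of the barrier at B3LYP-D3(BJ)/def2-TZVP in eight of ten or more of these steps. For this step too the sum came within the allowance: 6.3 kcal/mol, 0.1 kcal/mol from its barrier at B3LYP-D3(BJ)/def2-TZVP; with nothing added the two barriers lie 0.1 kcal/mol apart; this step is one of the 97 steps counted.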